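Before any number, what does the drawing itself hold? The step is drawn as `c1cc(/[N:5]=[CH:1]/[CH:7]=[N+:6]=[N-:3])co1>>c1cc(-[n:5]2[n:3][n:6][cH:7][cH:1]2)co1`. On the left, N5 carries the furan ring and stands in a double bond to C1. C1 bears one hydrogen and is joined to C7, which bears one hydrogen as well and ends in the diazo group: N6 is formally positive, and N3, at the chain end, is formally negative. The furan ring thus sits directly on one of the two atoms that have to meet, and the other is the negative end of the diazo group. On the right stands a triazole, a five-membered ring of three nitrogens and two carbons. The furan ring is still in place on N5. N5-N3 is the new bond. C1-C7 gains double-bond character, and N5-C1 and C7-N6 each drop to a single bond.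

The step drawn here, read from left to right, is a ring closure of an alpha-diazoimine to a 1,2,3-triazole.

What has to be known here? How high does the path climb between these two ends? Which energy is meant by that height, and counted from which point? If the method changes and the geometries stay, does the height stay too? And what of a surrounding medium: does the figure move? Each of these needs an answer of its own, and a height quoted with no terms attached answers none of them. So the terms come now.

Barriers are counted from the minimum at the reactant end of the path; unless something else is named they are given in electronic energy, in the gas phase, at ωB97M-V/def2-TZVP//B3LYP-D3(BJ)/def2-SVP.

In the calculation, the step has a 9.9 kcal/mol barrier in electronic energy above the minimum at the reactant end of the path at ωB97M-V/def2-TZVP//B3LYP-D3(BJ)/def2-SVP in the gas phase.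

Does that figure belong to the saddle point alone, or also to the method that priced it? The test is to keep the structures and exchange the method. With the saddle point and the minima on both sides kept as optimised at B3LYP-D3(BJ)/def2-SVP, the barrier in electronic energy above the minimum at the reactant end of the path in the gas phase comes to 7.9 kcal/mol at B3LYP-D3(BJ)/def2-SVP, 9.1 kcal/mol at PBE0-D3(BJ)/def2-TZVP, 10.0 kcal/mol at ωB97X-D/6-311+G(d,p), 10.7 kcal/mol at ωB97X-D/def2-TZVP and 9.9 kcal/mol at ωB97M-V/def2-TZVP.

What does each exchange amount to, measured against the level that produced the geometries? For one of them, set against B3LYP-D3(BJ)/def2-SVP, PBE0-D3(BJ)/def2-TZVP//B3LYP-D3(BJ)/def2-SVP raises the barrier, counted from the minimum at the reactant end of the path, by 1.2 kcal/mol, both in electronic energy in the gas phase. For a second, set against B3LYP-D3(BJ)/def2-SVP, ωB97X-D/6-311+G(d,p)//B3LYP-D3(BJ)/def2-SVP raises the barrier, counted from the minimum at the reactant end of the path, by 2.1 kcal/mol, both in electronic energy in the gas phase. For a third, set against B3LYP-D3(BJ)/def2-SVP, ωB97X-D/def2-TZVP//B3LYP-D3(BJ)/def2-SVP raises the barrier, counted from the minimum at the reactant end of the path, by 2.8 kcal/mol, both in electronic energy in the gas phase.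

There remains the question of the surroundings, which has to be put to each continuum in turn. Here, going from the gas phase to a conductor-like polarizable continuum model of acetonitrile at B3LYP-D3(BJ)/def2-SVP, in electronic energy, moves the barrier, counted from the minimum at the reactant end of the path, by 0.9 kcal/mol, which counts as about the same. Likewise, going from the gas phase to the SMD (solvation model based on density) continuum model of acetonitrile at B3LYP-D3(BJ)/def2-SVP, in electronic energy, moves the barrier, counted from the minimum at the reactant end of the path, by 0.2 kcal/mol, which counts as about the same. The next case reads the same way: going from the gas phase to a conductor-like polarizable continuum model of toluene at B3LYP-D3(BJ)/def2-SVP, in electronic energy, moves the barrier, counted from the minimum at the reactant end of the path, by 0.5 kcal/mol, which counts as about the same. Finally, going from the gas phase to the SMD (solvation model based on density) continuum model of toluene at B3LYP-D3(BJ)/def2-SVP, in electronic energy, moves the barrier, counted from the minimum at the reactant end of the path, by 0.3 kcal/mol, which counts as about the same.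

And where does the step lead, once the triazole ring is closed?

The path ends with a -16.7 kcal/mol reaction energy in electronic energy between the minima at the two ends of the path at B3LYP-D3(BJ)/def2-SVP in the gas phase.

The step has a -22.1 kcal/mol reaction energy in electronic energy between the minima at the two ends of the path at ωB97M-V/def2-TZVP//B3LYP-D3(BJ)/def2-SVP in the gas phase.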